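The question: how high is the barrier of the step `CC(=O)N(C)[c:6]1cc[c:11]([O:9][CH2:5][CH:3]=[CH2:1])[cH:7][cH:4]1>>CC(=O)N(C)[C:6]1=[CH:4][C@H:7]([CH2:1][CH:3]=[CH2:5])[C:11](=[O:9])C=C1`, given that one saddle point can be quoted as several different numbers?

In the reactant, the ring carbon C11 carries the ether oxygen O9, and O9 carries an allyl chain: C5 is the methylene on the oxygen, C3 the inner alkene carbon and C1 the terminal methylene. C7, a ring carbon bearing hydrogen, stands next to C11. C4 stands next to C7. C6, opposite C11 in the ring, carries a nitrogen that also bears a methyl group and an acetyl group.

Setting the two sides side by side, C7-C1 forms and O9-C5 breaks. C11-O9 and C5-C3 rise to double bonds, and C3-C1 drops to a single bond. In the ring, C7-C11 and C7-C4 drop to single bonds, and C4-C6 rises to a double bond. C7 ends up carrying a hydrogen and the allyl chain, now attached through C1.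

As drawn, from left to right, this step is a Claisen-type [3,3]-sigmatropic rearrangement of an allyl vinyl or allyl aryl ether, sulfide or amine.

At the saddle point C7, C11, O9, C5, C3 and C1 form a ring of six atoms in a boat shape, and C4-C6 lies outside it.

How high does this saddle point stand above the reactant? Does that height stay put from one kind of energy to the next, and from one level to the next?

For all that comes, unless something else is named, barriers are counted from the reactant at its lowest located minimum and given in electronic energy, in the gas phase, at ωB97M-V/def2-TZVP//B3LYP-D3(BJ)/def2-SVP. The step carries a 44.8 kcal/mol barrier in electronic energy above the reactant at its lowest located minimum at ωB97M-V/def2-TZVP//B3LYP-D3(BJ)/def2-SVP in the gas phase.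

Going on through the kinds of energy, the first stop is a 43.1 kcal/mol barrier in electronic energy with zero-point energy above the reactant at its lowest located minimum at ωB97M-V/def2-TZVP//B3LYP-D3(BJ)/def2-SVP in the gas phase. The next stop is a 42.8 kcal/mol barrier in enthalpy above the reactant at its lowest located minimum at ωB97M-V/def2-TZVP//B3LYP-D3(BJ)/def2-SVP in the gas phase.

The kind of energy that comes next is the quantity that enters a rate expression: the difference between the saddle point and the reactant at a stated temperature and standard state.

The calculation then reaches a 44.4 kcal/mol barrier in free energy (harmonic, 1 atm) above the reactant at its lowest located minimum at ωB97M-V/def2-TZVP//B3LYP-D3(BJ)/def2-SVP in the gas phase. A different treatment of the low modes brings a 43.8 kcal/mol barrier in free energy (low modes after Grimme, 1 atm) above the reactant at its lowest located minimum at ωB97M-V/def2-TZVP//B3LYP-D3(BJ)/def2-SVP in the gas phase. A change of standard state comes last, and it gives a 44.4 kcal/mol barrier in free energy (harmonic, 1 M) above the reactant at its lowest located minimum at ωB97M-V/def2-TZVP//B3LYP-D3(BJ)/def2-SVP in the gas phase. Beside it stands a 43.8 kcal/mol barrier in free energy (low modes after Grimme, 1 M) above the reactant at its lowest located minimum at ωB97M-V/def2-TZVP//B3LYP-D3(BJ)/def2-SVP in the gas phase.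

Now the level changes and the geometries stay: one set of structures, the saddle point and the minima on both sides as optimised at B3LYP-D3(BJ)/def2-SVP, gives a barrier in electronic energy above the reactant at its lowest located minimum in the gas phase of 37.5 kcal/mol at B3LYP-D3(BJ)/def2-SVP, 46.1 kcal/mol at M06-2X/def2-TZVP, 46.3 kcal/mol at ωB97X-D/def2-SVP, 44.4 kcal/mol at ωB97X-D/def2-TZVP and 44.8 kcal/mol at ωB97M-V/def2-TZVP.

Each of these levels can also be set against the level of the geometries. Taking them in turn, with B3LYP-D3(BJ)/def2-SVP as the reference, M06-2X/def2-TZVP//B3LYP-D3(BJ)/def2-SVP gives a barrier, counted from the reactant at its lowest located minimum, that is 8.6 kcal/mol higher, in electronic energy in the gas phase. Next, with B3LYP-D3(BJ)/def2-SVP as the reference, ωB97X-D/def2-SVP//B3LYP-D3(BJ)/def2-SVP gives a barrier, counted from the reactant at its lowest located minimum, that is 8.8 kcal/mol higher, in electronic energy in the gas phase. Then with B3LYP-D3(BJ)/def2-SVP as the reference, ωB97X-D/def2-TZVP//B3LYP-D3(BJ)/def2-SVP gives a barrier, counted from the reactant at its lowest located minimum, that is 6.9 kcal/mol higher, in electronic energy in the gas phase.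

Where does the step lead? The step ends with a reaction energy of 11.0 kcal/mol in electronic energy between the minima at the two ends of the path at ωB97M-V/def2-TZVP//B3LYP-D3(BJ)/def2-SVP in the gas phase. It shows a reaction energy of 12.5 kcal/mol in electronic energy between the minima at the two ends of the path at B3LYP-D3(BJ)/def2-SVP in the gas phase.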